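`[Au+:6]<-1(<-[P:1](C2CCCCC2)(C2CCCCC2)C2CCCCC2)<-[CH:2]#[C:3]1CN[C:5](=[O:4])[C@@H]1N(Cc2ccc(Cl)cc2)C(=O)CC1>>[Au:6](/[CH:2]=[C:3]1/[O:4][C:5](=[NH+]C1)[C@H]1CCC(N1Cc1ccc(Cl)cc1)=O)<-[P:1](C1CCCCC1)(C1CCCCC1)C1CCCCC1`

We begin at the chlorine on the benzene ring and walk inward. A methylene group joins that ring to the nitrogen of a five-membered lactam. Beside this nitrogen, a ring carbon bears the amide carbon C5, with O4 bonded to it. The amide nitrogen carries a hydrogen and a methylene group, and that methylene leads us to the alkyne carbon C3. Its partner C2 ends the chain with one hydrogen, and Au6 holds C2 and C3 side-on. The step is the attack of an amide oxygen on an alkyne bound to gold. In the starting complex Au6 holds tricyclohexylphosphine. The complex bears one positive charge overall, with no counterion. OrbMol v2 (a neural network potential) supplied both geometries and energies.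

In the end drawing, C3, O4, C5, the amide nitrogen and the methylene carbon make up a new five-membered ring, and Au6 stays on C2. As the drawing has it, C3-O4 forms while Au6-C3 breaks.

We write our questions on the board. How far apart are C3 and O4 when the top is reached, and how much of its hold on C3 has the gold given up by then? What happens to the link between Au6 and C2? How much does the climb cost, and where does the step end up?

We take the two reacting contacts together. C3-O4 goes from 2.05 Å at the top of the barrier to 1.48 Å in the final form. Au6-C3 passes from 2.32 Å through 2.70 Å at the top of the barrier to 2.96 Å. Next we follow the gold and its remaining carbon. In the starting form Au6-C2 is 2.27 Å, at the top of the barrier 2.13 Å, in the final form 2.07 Å. In the starting form the angle Au6-C2-C3 is 77°, at the top of the barrier 103°, in the final form 121°. The angle P1-Au6-C2 goes from 179° at the top of the barrier to 177° in the final form. Then we check the alkyne and the amide. At the top of the barrier C2-C3 measures 1.25 Å; it is 1.22 Å in the starting form and 1.31 Å in the final form. In the starting form O4-C5 is 1.21 Å, at the top of the barrier 1.23 Å, in the final form 1.29 Å.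

OrbMol v2 aims to copy ωB97M-V/def2-TZVPD; a small network taught at that level on similar steps corrected its electronic energies. Now we turn to the cost of the step. Barriers count from the first minimum, in gas-phase electronic energy, save where noted. The step needs a climb of 6.5 kcal/mol in electronic energy to the saddle point and a barrier that comes to 6.2 kcal/mol in free energy (298 K, one atmosphere, Grimme's treatment of low modes). One initial conformer stands behind the barrier. On the board we also enter 11.3 kcal/mol in electronic energy for the reverse step. The correction enters the electronic energy only, and the thermal terms are the potential's own. Counted from the start, the final form is 4.8 kcal/mol lower in electronic energy. The free energy of the step at 298 K comes to -3.5 kcal/mol. The other steps of the cycle were not calculated.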